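First thought on seeing `C=C/[CH:4]=[C:2](c1ccc(Cl)cc1)\[CH:5]=[CH:9]/[CH3:8]>>C=C[CH2:4]/[C:2](c1ccc(Cl)cc1)=[CH:5]\[CH:9]=[CH2:8]`: H8 leaves C8 and ends up on C4. As drawn, from left to right, this step is a [1,5]-sigmatropic hydrogen shift.

The left side has a chain of five carbons running C4, C2, C5, C9, C8. C4 is double-bonded to C2, C5 is double-bonded to C9, and C8 is a methyl carbon carrying H8. C2 bears the para-chlorophenyl ring and C4 bears a vinyl group. The right side has a saturated C4, C2 double-bonded to C5, and C9 double-bonded to C8, which is now a terminal methylene. Reading across, H8-C4 forms and H8-C8 breaks. C8-C9 and C5-C2 each rise to a double bond, and C9-C5 and C2-C4 each drop to a single bond.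

The forecaster pictured one concerted shift through a single transition state. It expected the conjugation of the ring to shrink on going right, with the vinyl group cut off at a saturated C4. The forecaster concluded that this loss should make the step slightly uphill. It assumed the chloro group would do little to a neutral cyclic transition state. The forecaster reasoned that H8 moves between two carbons of similar type, so the transition state should be close to symmetric, with H8 roughly midway. The forecaster held that a slightly uphill step should leave the forming bond to C4 a shade longer than the breaking bond to C8, but this reasoning runs Hammond's postulate backwards: by itself, an uphill step favours a later transition state with a shorter forming bond. The forecaster argued that an open chain keeps its two ends less close than a ring would, and it expected a barrier above that of a cyclic case. The forecaster guessed a figure for the barrier on those lines, and it concluded that the transition state would be central.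

Now the calculated path. The saddle point in the calculation has a single imaginary frequency of 1552i cm-1, and the path runs in one stage.

The bond that breaks starts with H8-C8 measuring 1.10 Å at the reactant end of the path. The saddle geometry has H8-C8 measuring 1.42 Å at the transition state. The forecast of 1.40 Å for H8-C8 is 0.02 Å shorter than the calculated value and counts as a hit.

Now the bond that forms, with its end value put down straight away: the path closes on H8-C4 measuring 1.10 Å at the product end of the path. The optimised saddle has H8-C4 measuring 1.46 Å at the transition state. The forecast of 1.45 Å for H8-C4 is 0.01 Å shorter than the calculated value and counts as a hit.

The chain itself needs bond orders. For these and for the charges, charges are IAO charges and bond orders are Wiberg bond orders in the IAO basis, at B3LYP-D3(BJ)/def2-SVP. H8 is held by a bond order of 0.43 for H8-C4 at the transition state and a bond order of 0.47 for H8-C8. Along the chain stand a bond order of 1.40 for C8-C9 and a bond order of 1.42 for C9-C5. The stretch on the C2 side has a bond order of 1.44 for C5-C2 and a bond order of 1.25 for C2-C4.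

Charges go down beside their starting values. H8 carries a charge of 0.14 e on H8 at the reactant end of the path and then a charge of 0.15 e on H8 at the transition state. C8 carries a charge of -0.39 e on C8 at the reactant end of the path and then a charge of -0.34 e on C8 at the transition state. C4 carries a charge of -0.15 e on C4 at the reactant end of the path and then a charge of -0.22 e on C4 at the transition state.

How far have the two bonds to H8 come? H8-C4 has made 47% of its change in bond order, and H8-C8 has made 51% of its change in bond order. On average the two forming and breaking bonds stand at 49% of their change in bond order. The blind forecast that the transition state would be central holds: this is a central transition state. Along the path H8-C8 and H8-C4 change together, and H8-C8 and H8-C4 are about equally far along at the transition state. Of the stretching of the two forming and breaking bonds in the imaginary mode, H8-C4 makes up 51%, and of the stretching of the two forming and breaking bonds in the imaginary mode, H8-C8 makes up 49%.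

That leaves the energy of the climb. Energies are given in electronic energy at ωB97M-V/def2-TZVP//B3LYP-D3(BJ)/def2-SVP in the gas phase, unless something else is named, and a barrier is counted from the reactant at its lowest located minimum. The step as drawn comes with a reaction energy of 4.2 kcal/mol in electronic energy between the separate, relaxed molecules of the two sides at ωB97M-V/def2-TZVP//B3LYP-D3(BJ)/def2-SVP in the gas phase.

Two further checks come next. Going from the gas phase to the SMD (solvation model based on density) continuum model of acetonitrile at B3LYP-D3(BJ)/def2-SVP, in electronic energy, moves the barrier, counted from the reactant at its lowest located minimum, by 0.4 kcal/mol, which counts as about the same. Going from the gas phase to the SMD (solvation model based on density) continuum model of toluene at B3LYP-D3(BJ)/def2-SVP, in electronic energy, moves the barrier, counted from the reactant at its lowest located minimum, by 0.2 kcal/mol, which counts as about the same.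

Then the spread across methods. The barrier in electronic energy above the reactant at its lowest located minimum in the gas phase, always with the saddle point and the minima on both sides as optimised at B3LYP-D3(BJ)/def2-SVP, comes to 37.5 kcal/mol at B3LYP-D3(BJ)/def2-SVP, 38.9 kcal/mol at B3LYP-D3(BJ)/6-31G(d), 38.8 kcal/mol at B3LYP-D3(BJ)/def2-TZVP, 35.6 kcal/mol at PBE0-D3(BJ)/def2-SVP and 40.5 kcal/mol at ωB97M-V/def2-TZVP. The blind forecast of 34.0 kcal/mol for the barrier in electronic energy above the reactant at its lowest located minimum at ωB97M-V/def2-TZVP//B3LYP-D3(BJ)/def2-SVP in the gas phase lies 6.5 kcal/mol under the calculated value.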